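Look at the ring in `C[c:1]1[cH:3]nn[nH:4]1` before anything else. C1 carries the methyl group and is bonded within the ring to C3 on one side and to N4 on the other. N4 holds a hydrogen of its own. C3 carries H3, and its other ring neighbour is a nitrogen. Now look at what is drawn on the far side of the arrow, `C[C@H:1]1[C:3]#[N+][N-][NH:4]1`. Where has H3 gone? It sits on C1, which now has four single bonds: to the methyl group, to the former H3, to C3 and to N4. C3 has no hydrogen any more and is drawn with a triple bond to a nitrogen bearing a positive formal charge, next to a nitrogen bearing a negative one.

So you can list the events straight from the drawings. C3-H3 breaks and C1-H3 forms. The hydrogen moves between two neighbouring carbons. Which atoms take part at the saddle point, then? C1, C3 and H3, and there they form a ring of three atoms.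

The saddle point and the minima on both sides of it were optimised at B3LYP-D3(BJ)/def2-SVP. Every other level you are about to meet is a single point on those geometries. That leaves you with two questions. How far does the barrier move when the level changes? And how high is it at each level?

You need a convention before any energy is named: barriers are counted from the minimum at the reactant end of the path; unless something else is named they are given in electronic energy, in the gas phase, at B3LYP-D3(BJ)/def2-SVP.

Take the shifts one level after another, starting with the closest relative of the geometry's own level. The calculation gives that going from B3LYP-D3(BJ)/def2-SVP to B3LYP/def2-SVP//B3LYP-D3(BJ)/def2-SVP, in electronic energy in the gas phase, moves the barrier, counted from the minimum at the reactant end of the path, by 0.1 kcal/mol, which counts as about the same. Next in line, going from B3LYP-D3(BJ)/def2-SVP to M06-2X/def2-TZVP//B3LYP-D3(BJ)/def2-SVP, in electronic energy in the gas phase, lowers the barrier, counted from the minimum at the reactant end of the path, by 1.9 kcal/mol. For the remaining level, going from B3LYP-D3(BJ)/def2-SVP to ωB97M-V/def2-TZVP//B3LYP-D3(BJ)/def2-SVP, in electronic energy in the gas phase, lowers the barrier, counted from the minimum at the reactant end of the path, by 4.3 kcal/mol.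

Now the barriers themselves, in the same order of levels. What does the calculation give for the hydrogen's move from C3 to C1? Here you have them side by side: on the geometries optimised at B3LYP-D3(BJ)/def2-SVP, the saddle point's and those of the minima on both sides, the barrier in electronic energy above the minimum at the reactant end of the path in the gas phase comes to 88.2 kcal/mol at B3LYP-D3(BJ)/def2-SVP, 88.3 kcal/mol at B3LYP/def2-SVP, 86.3 kcal/mol at M06-2X/def2-TZVP and 84.0 kcal/mol at ωB97M-V/def2-TZVP.

And where does the path end up, counted between its two minima? At the geometry's own level the calculation gives a reaction energy of 84.1 kcal/mol in electronic energy between the minima at the two ends of the path at B3LYP-D3(BJ)/def2-SVP in the gas phase. The next level yields a reaction energy of 84.4 kcal/mol in electronic energy between the minima at the two ends of the path at B3LYP/def2-SVP//B3LYP-D3(BJ)/def2-SVP in the gas phase. Then comes a reaction energy of 83.2 kcal/mol in electronic energy between the minima at the two ends of the path at M06-2X/def2-TZVP//B3LYP-D3(BJ)/def2-SVP in the gas phase. The series closes with a reaction energy of 80.3 kcal/mol in electronic energy between the minima at the two ends of the path at ωB97M-V/def2-TZVP//B3LYP-D3(BJ)/def2-SVP in the gas phase.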